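Exam question: what barrier does the calculation give for the step `CCOC(=O)/[C:8](C)=[S+:4]/[O-:5].FC(F)(F)[C:6]#[CH:2]>>CCOC(=O)[C@:8]1(C)[S:4][O:5][CH:2]=[C:6]1C(F)(F)F`, and how far does that number differ from level to level?

Two bonds have to be made, C8-C6 and O5-C2, and no bond has to be broken outright. C8-S4 drops to a single bond. C6-C2 is a triple bond on the reactant side and a double bond on the product side. C8 carries the ester group and a methyl group, C6 carries the trifluoromethyl group, and C2 carries the hydrogen of the alkyne. S4 has a formal positive charge and O5 a formal negative charge in the sulfine, and the drawn product has neither. C8, S4, O5, C2 and C6 make up a ring of five atoms in the product.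

As drawn, from left to right, this step is a 1,3-dipolar cycloaddition of a sulfine (a thiocarbonyl oxide) to an alkyne. This sulfine has two forms, and this step starts from the one with the larger group on carbon across from the oxygen; its barrier and reaction energy count from that form alone.

The saddle point and the minima on both sides were optimised at B3LYP-D3(BJ)/def2-SVP, and every other level here is a single point on those geometries. At the saddle point the reacting atoms form a ring of five atoms, and the ester carbonyl group is s-cis to the reacting C8-S4 double bond. What does each of the other levels do to the barrier on these structures? And how high is the barrier at each of them?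

Unless the sentence names something else, read every energy as electronic energy at B3LYP-D3(BJ)/def2-SVP in the gas phase and every barrier as measured from the separated molecules. In the calculation, at B3LYP-D3(BJ)/def2-SVP, in electronic energy, the D3(BJ) dispersion term lowers the barrier, counted from the separated molecules, by 9.3 kcal/mol. Turning to the remaining level, going from B3LYP-D3(BJ)/def2-SVP to PBE0-D3(BJ)/def2-TZVP//B3LYP-D3(BJ)/def2-SVP, in electronic energy in the gas phase, raises the barrier, counted from the separated molecules, by 9.5 kcal/mol.

For the barriers themselves, one set of structures, the saddle point and the minima on both sides as optimised at B3LYP-D3(BJ)/def2-SVP, gives a barrier in electronic energy above the separated molecules in the gas phase of 9.2 kcal/mol at B3LYP-D3(BJ)/def2-SVP, 18.5 kcal/mol at B3LYP/def2-SVP and 18.7 kcal/mol at PBE0-D3(BJ)/def2-TZVP.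

Now the reaction energies, from the two separate molecules to the ring. The optimised structures themselves carry a reaction energy of -68.3 kcal/mol in electronic energy between the separate, relaxed molecules of the two sides at B3LYP-D3(BJ)/def2-SVP in the gas phase. The next single point comes with a reaction energy of -59.7 kcal/mol in electronic energy between the separate, relaxed molecules of the two sides at B3LYP/def2-SVP//B3LYP-D3(BJ)/def2-SVP in the gas phase. The remaining single point comes with a reaction energy of -56.9 kcal/mol in electronic energy between the separate, relaxed molecules of the two sides at PBE0-D3(BJ)/def2-TZVP//B3LYP-D3(BJ)/def2-SVP in the gas phase.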